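`C/[CH:6]=[CH:8]\[CH2:7][SiH3:1]`

When silicon crosses a three-carbon chain from one end to the other, which quantity at the transition state goes along with the barrier as the group on C6 is exchanged?

All five members undergo one and the same change, seen in the methyl member as `C/[CH:6]=[CH:8]\[CH2:7][SiH3:1]>>C[C@@H:6]([CH:8]=[CH2:7])[SiH3:1]`. Si1-C6 forms and Si1-C7 breaks. In the same step C7-C8 rises to a double bond and C8-C6 drops to a single bond. The labels mean the same atoms in all five members: Si1 is the silicon, which carries three hydrogens throughout; C7 is the methylene end that holds it in the reactant; C8 is the middle carbon of the chain; and C6 is the carbon that receives it. C8 carries one hydrogen on both sides of the reaction, and neither of the two bonds to silicon involves it. Nothing is added or removed: the reactant and the product of each member are isomers. In each product C6 holds silicon, one hydrogen, the varied group and C8, while C7 has become the methylene end of the new double bond.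

What differs sits on the very atom that receives the silicon. The varied group is joined to C6 through one carbon atom in every case, and the nature of that carbon sorts the members into two groups. In the methyl member, `C/[CH:6]=[CH:8]\[CH2:7][SiH3:1]`, and the tert-butyl member, `CC(C)(C)/[CH:6]=[CH:8]\[CH2:7][SiH3:1]`, it is a saturated carbon, bearing three hydrogens in the one and three methyl groups in the other. In the phenyl member, `[SiH3:1][CH2:7]/[CH:8]=[CH:6]\c1ccccc1`, the 4-acetylphenyl member, `CC(=O)c1ccc(/[CH:6]=[CH:8]\[CH2:7][SiH3:1])cc1`, and the 4-methoxyphenyl member, `COc1ccc(/[CH:6]=[CH:8]\[CH2:7][SiH3:1])cc1`, it is a carbon of a benzene ring. These three rings differ at a single place, the ring position opposite the chain, which holds a hydrogen, an acetyl group or a methoxy group. That place is removed from C6 by the ring, whereas the two saturated groups differ at the carbon next to C6.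

Several questions are therefore open. How high is the barrier in each member? Do the saturated pair and the three ring members stand apart, and do the substituted rings differ from the plain phenyl ring? And does any other quantity change along with the barrier?

What follows is electronic energy at ωB97M-V/def2-TZVP on geometries from B3LYP-D3(BJ)/def2-SVP in the gas phase wherever nothing else is named, with each barrier counted from the reactant at its lowest located minimum. Taking one group from each of the two sets, the barrier in electronic energy above the reactant at its lowest located minimum at ωB97M-V/def2-TZVP//B3LYP-D3(BJ)/def2-SVP in the gas phase for the methyl member, 49.9 kcal/mol, is higher than that for the phenyl member, 48.5 kcal/mol. Turning to the two substituted rings, the barrier in electronic energy above the reactant at its lowest located minimum at ωB97M-V/def2-TZVP//B3LYP-D3(BJ)/def2-SVP in the gas phase for the 4-methoxyphenyl member, 49.1 kcal/mol, is higher than that for the 4-acetylphenyl member, 47.8 kcal/mol. That leaves a barrier for the tert-butyl member of 50.3 kcal/mol in electronic energy above the reactant at its lowest located minimum at ωB97M-V/def2-TZVP//B3LYP-D3(BJ)/def2-SVP in the gas phase. For the series as a whole the calculation finds a range of 2.5 kcal/mol between the lowest and the highest value of the barrier in electronic energy above the reactant at its lowest located minimum at ωB97M-V/def2-TZVP//B3LYP-D3(BJ)/def2-SVP in the gas phase in the series. Beside it stands a range of 4.8 kcal/mol between the lowest and the highest value of the barrier in electronic energy above the reactant at its lowest located minimum at B3LYP-D3(BJ)/def2-SVP in the gas phase in the series.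

The first quantity to examine is the energy between the two sides of the reaction, each product having silicon on C6 and a terminal double bond. The calculation gives a reaction energy for the methyl member of 2.5 kcal/mol in electronic energy between the separate, relaxed molecules of the two sides at ωB97M-V/def2-TZVP//B3LYP-D3(BJ)/def2-SVP in the gas phase. Next comes a reaction energy for the phenyl member of 3.3 kcal/mol in electronic energy between the separate, relaxed molecules of the two sides at ωB97M-V/def2-TZVP//B3LYP-D3(BJ)/def2-SVP in the gas phase. Then comes a reaction energy for the tert-butyl member of 0.3 kcal/mol in electronic energy between the separate, relaxed molecules of the two sides at ωB97M-V/def2-TZVP//B3LYP-D3(BJ)/def2-SVP in the gas phase. To these belong a reaction energy for the 4-acetylphenyl member of 3.2 kcal/mol in electronic energy between the separate, relaxed molecules of the two sides at ωB97M-V/def2-TZVP//B3LYP-D3(BJ)/def2-SVP in the gas phase and a reaction energy for the 4-methoxyphenyl member of 3.7 kcal/mol in electronic energy between the separate, relaxed molecules of the two sides at ωB97M-V/def2-TZVP//B3LYP-D3(BJ)/def2-SVP in the gas phase.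

Now the transition state itself. The bond orders are of Wiberg's kind, in the IAO basis, at B3LYP-D3(BJ)/def2-SVP. Where on the path does it stand? Here the transition state is central in all five members. How far have the two bonds to silicon come on average? On average the two forming and breaking bonds stand at 50% of their change in bond order at the transition state of the methyl member, and on average the two forming and breaking bonds stand at 49% of their change in bond order at the transition state of the phenyl member. Which of the two has come further, taking one member from each set? At the transition state of the methyl member, Si1-C7 is further along than Si1-C6, and at the transition state of the 4-acetylphenyl member, Si1-C6 is less advanced than Si1-C7. How evenly do the two bonds change across the five members? In rising order of the synchronicity at the transition state: the 4-acetylphenyl member, 0.44, and the 4-methoxyphenyl member, 0.44, and the phenyl member, 0.44, about the same; the methyl member, 0.50, and the tert-butyl member, 0.53, about the same.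

What remains are the two distances from silicon to the ends of the chain in the optimised transition states. The forming bond is the place to begin. In rising order of the length of Si1-C6 at the transition state: the methyl member, 2.36 Å, and the tert-butyl member, 2.36 Å, about the same; the 4-methoxyphenyl member, 2.40 Å, and the phenyl member, 2.40 Å, and the 4-acetylphenyl member, 2.41 Å, about the same. Does the Si1-C6 distance at the transition state go along with the barrier?

Among the five members, in every pair that differs in both, the lower barrier in electronic energy above the reactant at its lowest located minimum at ωB97M-V/def2-TZVP//B3LYP-D3(BJ)/def2-SVP in the gas phase goes with the longer Si1-C6 distance at the transition state; in one further pair the barrier differs though that distance does not.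

The breaking bond stands at the other end of the chain. In rising order of the length of Si1-C7 at the transition state: the tert-butyl member, 2.33 Å; the methyl member, 2.37 Å; the 4-methoxyphenyl member, 2.41 Å, and the phenyl member, 2.41 Å, and the 4-acetylphenyl member, 2.43 Å, about the same. And does the Si1-C7 distance at the transition state go along with the barrier?

Among the five members, in every pair that differs in both, the lower barrier in electronic energy above the reactant at its lowest located minimum at ωB97M-V/def2-TZVP//B3LYP-D3(BJ)/def2-SVP in the gas phase goes with the longer Si1-C7 distance at the transition state; in one further pair the barrier differs though that distance does not.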